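Student: the same ketene can give two enals by one hydrogen shift; which of the two saddle points sits at what height?

Let us read the drawn structures before any energy. The reactant is `N[CH2:7][CH:3]=[C:1]=O`. C7 is a saturated carbon that bears the amino group and H7. Its neighbour C3 carries one hydrogen and is drawn with a double bond to C1. C1 in turn is drawn with a double bond to the oxygen and has no hydrogen of its own.

Now set the product of channel 1, `N/[CH:7]=[CH:3]/[CH:1]=O`, beside it. The former H7 stands on C1, which has become the carbon of an aldehyde group. Between the two pictures C1-H7 forms and C7-H7 breaks. C7-C3 rises to a double bond, and C3-C1 drops to a single bond. The reacting atoms C7, C3, C1 and H7 form a ring of four atoms at the transition state.

Channel 2 gives `N/[CH:7]=[CH:3]\[CH:1]=O`. Its list of changing bonds is the same, and so is the four-membered ring. What sets the two products apart is the arrangement about the new double bond C7-C3. In channel 1 the amino group and the aldehyde carbon are drawn on opposite sides of it; in channel 2 they are drawn on one side.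

What would one expect from the structures? The forecaster pictured H7 moving to C1 with some hydride character, and it thought that C7 would become somewhat positive. It reasoned that the amino group should help in both channels through its lone pair. The forecaster argued that in channel 2 one hydrogen of the amino group could make an attractive contact with the partly negative ketene oxygen. The forecaster thought that channel 1 would have no such contact. The forecaster expected that channel 2 would have the lower barrier.

To test this we need energies and a convention for them: barriers are counted from the reactant as the data set optimised it on its own; unless something else is named they are given in electronic energy, in the gas phase, at B3LYP-D3/TZVP. The energies are the RGD1 data set's own, at B3LYP-D3/TZVP; the set assigned each saddle point to its reaction with a trained classifier and reports no path followed from any of them at a DFT level; bond orders and charges are ours, at B3LYP-D3(BJ)/def2-SVP on the data set's geometries.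

On the two barriers: the blind forecast that channel 2 would have the lower barrier does not hold: the barrier in electronic energy at B3LYP-D3/TZVP in the gas phase (above the reactant as the data set optimised it on its own) on channel 1, 45.6 kcal/mol, and that on channel 2, 45.6 kcal/mol, are about the same. The gap between them is stated by the calculation directly: the barrier in electronic energy at B3LYP-D3/TZVP in the gas phase (above the reactant as the data set optimised it on its own) of channel 2 and that of channel 1 lie 0.0 kcal/mol apart, which counts as about the same.

Next, what do the two saddle points look like from the inside? A word on terms: by bond order is meant the Wiberg bond order in the IAO basis, by charge the IAO charge, at B3LYP-D3(BJ)/def2-SVP on the data set's geometries. Set side by side, the two channels are about the same in the mean share of their change in bond order that the two forming and breaking bonds have made, the charge on H7, the charge on C7, the charge on C1 and the synchronicity, all at the transition state. On where each saddle point stands between its reactant and its product, the transition state is central in both channels.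

Now the product sides. The calculation gives a reaction energy on channel 1 of -15.0 kcal/mol in electronic energy at B3LYP-D3/TZVP in the gas phase (between the molecules of the two sides, each as the data set optimised it on its own). It gives a reaction energy on channel 2 of -19.7 kcal/mol in electronic energy at B3LYP-D3/TZVP in the gas phase (between the molecules of the two sides, each as the data set optimised it on its own). For the two enals side by side, the reaction energy in electronic energy at B3LYP-D3/TZVP in the gas phase (between the molecules of the two sides, each as the data set optimised it on its own) on channel 2, -19.7 kcal/mol, is lower than that on channel 1, -15.0 kcal/mol.

That leaves your question about the fork itself, and on the barriers channel 1 and channel 2 lie too close to name a winner.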